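`COC(=O)[C:5]1=[C:1](c2cccc([N+](=O)[O-])c2)[CH2:2][C:7](=[O:4])[CH2:9]1`

Two bonds have to break in this step, C2-C7 and C9-C7. Nothing new has to be joined up; the rest of the job is a reshuffling of bonds already there. Here is the reaction as drawn, with labels on the reacting atoms: `COC(=O)[C:5]1=[C:1](c2cccc([N+](=O)[O-])c2)[CH2:2][C:7](=[O:4])[CH2:9]1>>COC(=O)[C:5]([C:1](c1cccc([N+](=O)[O-])c1)=[CH2:2])=[CH2:9].[C-:7]#[O+:4]`.

Read the left side as you would any ring in a notebook. It is a five-membered ring made of C5, C1, C2, C7 and C9. C7 is the ketone carbon, double-bonded to O4, and it lies between the two ring methylene carbons, C2 and C9. C5 and C1 carry the ring double bond. C5 bears the methyl ester group, and C1 bears an aryl ring with a nitro group on it.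

Now the right side. C7 and O4 leave as carbon monoxide, so C7-O4 goes from the double bond of the ketone to the triple bond drawn for that small molecule. What remains of the ring is an open chain of four carbons: C2, C1, C5 and C9. C2-C1 rises to a double bond, C5-C9 rises to a double bond, and C1-C5 drops to a single bond. C2 and C9 end up as the two methylene ends of the chain, and the ester and the aryl ring stay on C5 and C1.

As drawn, from left to right, this step is a cheletropic loss of carbon monoxide from a cyclic ketone to a diene.

Three things are open for anyone who wants that diene by this route. How high is the climb to the transition state? Where on the path does that transition state lie? And do C2-C7 and C9-C7 let go together, or one after the other?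

To follow the step with numbers: barriers are counted from the minimum at the reactant end of the path; unless something else is named they are given in electronic energy, in the gas phase, at B3LYP-D3(BJ)/def2-SVP. The charges are IAO charges and the bond orders are of Wiberg's kind, in the IAO basis.

Start with the two bonds that run from C7 into the ring. At 25% of the stretch of the path in which the bonds change the electronic energy at B3LYP-D3(BJ)/def2-SVP in the gas phase is 37.6 kcal/mol above the minimum at the reactant end of the path, with C2-C7 at 1.89 Å (bond order 0.72), C9-C7 at 1.73 Å (0.82).

The next thing to look at is the progress of each of those two bonds on its own. C2-C7 reaches half of its change at 44% of the stretch of the path in which the bonds change, and C9-C7 reaches half of its change at 49% of that stretch. Along the path the bonds change in one stage.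

Then comes the place of the summit itself. The transition state comes at 53% of the stretch of the path in which the bonds change, and judged by how far the bond changes have come, the transition state is central. Its height is the number anyone planning this route asks for. The climb comes out as a 54.9 kcal/mol barrier in electronic energy above the minimum at the reactant end of the path at B3LYP-D3(BJ)/def2-SVP in the gas phase, next to a 56.1 kcal/mol barrier in electronic energy above the minimum at the reactant end of the path at ωB97M-V/def2-TZVP//B3LYP-D3(BJ)/def2-SVP in the gas phase.

Now go beyond the summit and look at the same two bonds to C7 once more. At 76% of the stretch of the path in which the bonds change the electronic energy at B3LYP-D3(BJ)/def2-SVP in the gas phase is 48.8 kcal/mol above the minimum at the reactant end of the path, with C2-C7 at 2.45 Å (bond order 0.13), C9-C7 at 2.35 Å (0.16). At 76% of that stretch the path is not yet at its end: the energy there lies 19.7 kcal/mol above the minimum at the product end of the path. The calculation gives a reaction energy of 29.1 kcal/mol in electronic energy between the minima at the two ends of the path at B3LYP-D3(BJ)/def2-SVP in the gas phase. This step's reaction energy is better taken from ωB97M-V/def2-TZVP, which on the same geometries gives +23.7 kcal/mol.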